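I start with the drawings. One molecule is `COc1ccc[n:3][c:2]1[N:7]=[N+:4]=[N-:9]`, the other is `CCc1ccc[n:3][c:2]1[N:7]=[N+:4]=[N-:9]`. Both are pyridines with an azide on C2, and C2 sits right beside the ring nitrogen N3. The azide chain runs N7, N4, N9 away from C2. N3-N9 forms. That is the one new bond. Each product, `COc1cccn2nnnc12` and `CCc1cccn2nnnc12`, carries a five-membered ring fused to the six-membered one.

What differs? One group. It stands on the ring carbon bonded to C2, so it sits next to a reacting atom. It is methoxy in one member and ethyl in the other. It gains no bond and loses none.

Now the forecast made from the structures alone. The forecaster reasoned that the closure would hang on how nucleophilic N3 is and how electrophilic N9 is. It reasoned that the ethyl group would donate weakly and make N3 a slightly better nucleophile. The forecaster judged that the oxygen of the methoxy group would pull inductively and leave N3 less nucleophilic. It argued that the methoxy group would also push density through C2 and N7 toward the azide and that N9 would accept the new bond less willingly. Both effects should point to a higher barrier for the methoxy member. The forecaster expected the ethyl member to have the lower barrier, by a stated margin.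

Energies are given in electronic energy at ωB97M-V/def2-TZVP//B3LYP-D3(BJ)/def2-SVP in the gas phase, unless something else is named, and a barrier is counted from the reactant at its lowest located minimum. On the ordering of the pair, the blind forecast that the ethyl member would have the lower barrier holds: the barrier in electronic energy above the reactant at its lowest located minimum at ωB97M-V/def2-TZVP//B3LYP-D3(BJ)/def2-SVP in the gas phase for the methoxy member, 20.9 kcal/mol, is higher than that for the ethyl member, 19.3 kcal/mol. The blind forecast of 1.5 kcal/mol for the gap by which the ethyl member would lie below the other, both barriers taken in electronic energy above the reactant at its lowest located minimum at ωB97M-V/def2-TZVP//B3LYP-D3(BJ)/def2-SVP in the gas phase, came out 0.1 kcal/mol too small, which counts as a hit. Going from ethyl to methoxy, the barrier in electronic energy above the reactant at its lowest located minimum at ωB97M-V/def2-TZVP//B3LYP-D3(BJ)/def2-SVP in the gas phase of the methoxy member lies 1.6 kcal/mol above that of the ethyl member.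

Next I look inside each transition state. The charges are IAO charges and the bond orders are of Wiberg's kind, in the IAO basis, at B3LYP-D3(BJ)/def2-SVP. I ask how far N3-N9 has come in each member, and what N3 and N9 carry there. The two members are about the same in the share of its change in bond order that N3-N9 has made, the charge on N3 and the charge on N9, all at the transition state.

Where does each saddle point sit on its path? The transition state is early in both members.

I move on to where the step ends. The reaction energy in electronic energy between the separate, relaxed molecules of the two sides at ωB97M-V/def2-TZVP//B3LYP-D3(BJ)/def2-SVP in the gas phase for the ethyl member, -6.1 kcal/mol, and that for the methoxy member, -6.0 kcal/mol, are about the same.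

One last look at the two barriers. The barrier in electronic energy above the reactant at its lowest located minimum at B3LYP-D3(BJ)/def2-SVP in the gas phase for the ethyl member, 19.5 kcal/mol, and that for the methoxy member, 20.0 kcal/mol, are about the same.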